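`CN(C)C(=O)[CH2:2][C:8](=O)[CH:3]=[N+:5]=[N-:9]`

C2-C3 forms, C2-C8 breaks and C3-N5 breaks in this reaction as drawn: `CN(C)C(=O)[CH2:2][C:8](=O)[CH:3]=[N+:5]=[N-:9]>>CN(C)C(=O)[CH2:2][CH:3]=[C:8]=O.[N:5]#[N:9]`. As drawn, from left to right, this step is a Wolff rearrangement.

The reactant is one open-chain molecule with no ring anywhere in it. At one end stands the dimethylamide group, whose carbonyl carbon is bonded to the methylene carbon C2. C2 is bonded in turn to C8, a ketone carbon with its doubly bonded oxygen. C8 is bonded to C3, which carries one hydrogen and the diazo group. In that group N5 is the atom on C3 and N9 is the outer atom. As drawn, N5 bears a formal positive charge and N9 a formal negative charge. No second reagent enters the equation: one molecule stands on the left and two stand on the right.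

The smaller product is the nitrogen molecule, made of N5 and N9 alone. N5-N9 is drawn as a double bond in the reactant and as a triple bond in this product. The other product holds every carbon of the reactant, and its new feature is a ketene end. C2, still bearing its two hydrogens and the dimethylamide group, is now bonded to C3. C8-C3 rises to a double bond. C3 bears C2, its hydrogen and the double bond to C8, while C8 bears C3 and its oxygen, with a double bond to each. The dimethylamide group takes no part in the bond changes.

Both barriers count from the reactant at its lowest located minimum, at B3LYP-D3(BJ)/def2-SVP in the gas phase, with geometries and harmonic frequencies of that level; in this class one molecule passes through the saddle point. Zero-point energy is what a molecule's vibrations keep at absolute zero; a barrier takes in its change from starting point to saddle point. In electronic energy 44.8 kcal/mol, with zero-point energy 40.9 kcal/mol: this reaction's correction comes to -3.9 kcal/mol. Four in five of 104 counted reactions of the class show a correction from -3.9 kcal/mol to -3.3 kcal/mol, median -3.6 kcal/mol. A margin of 0.3 kcal/mol around the electronic barrier less 3.6 kcal/mol took in at least four in five of these reactions: keep it for a further reaction. Here: 44.8 kcal/mol less 3.6 kcal/mol leaves 41.2 kcal/mol, against 40.9 kcal/mol computed: 0.3 kcal/mol apart, inside the margin. B3LYP-D3(BJ)/def2-SVP puts this step's electronic barrier too high: on the same geometries ωB97M-V/def2-TZVP gives 34.5 kcal/mol.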